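Groups at the reacting atoms, straight off the drawing of `COC/[N:2]=[CH:4]/[N-:3][N+:8]#[C:6]C>>COC[n:2]1[c:6](C)[n:8][n:3][cH:4]1`: a methoxymethyl group on N2, one hydrogen on C4, a methyl group on C6. The step drawn here, read from left to right, is a ring closure of an N-imidoyl nitrile imine to a 4H-1,2,4-triazole. The left side is an open chain, neutral overall, with formal charges on two neighbouring nitrogens: minus on N3, plus on N8. N8 is triple-bonded to C6, and N2 is double-bonded to C4, which is joined to N3. The right side is a ring of five members, three nitrogens and two carbons, with no formal charge on any atom. The one new bond is C6-N2, and no bond breaks as drawn. Written with localised bonds, the ring has these changes: C6-N8 drops to a double bond, N3-C4 rises to a double bond, and C4-N2 drops to a single bond. N2 ends up bonded to C4, C6 and the methylene end of the methoxymethyl group. A reaction energy is the difference between the reactant and the product, each at its lowest located minimum; the energies are electronic, in the gas phase; the geometries come from B3LYP-D3(BJ)/def2-SVP and stay the same at both levels. The reaction energy of this step is -57.9 kcal/mol at M06-2X/def2-TZVP, -61.4 kcal/mol at ωB97M-V/def2-TZVP; that is a shift of -3.5 kcal/mol. For this class (33 counted steps), the median shift is -3.8 kcal/mol and eight of ten fall between -4.3 kcal/mol and -3.4 kcal/mol; among those counted, this step lies inside that span. For a further step of this class, its reaction energy at M06-2X/def2-TZVP less 3.8 kcal/mol stands for the one at ωB97M-V/def2-TZVP; 0.5 kcal/mol is the margin, as far as that span reaches from the median; the margin is on the shift between the two levels alone, not on how accurate either level is. On this step: -57.9 kcal/mol less 3.8 kcal/mol gives -61.7 kcal/mol, where ωB97M-V/def2-TZVP gives -61.4 kcal/mol; the two values lie 0.3 kcal/mol apart, inside the margin.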